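Which bonds between labelled atoms have to be made and broken in `[CH:3]#[N+:4][NH-:7].CO[C:6](C)=[CH2:2]>>CO[C@@:6]1(C)[NH:7][N:4]=[CH:3][CH2:2]1`? As drawn, from left to right, this step is a 1,3-dipolar cycloaddition of a nitrile imine to an alkene.

Two bonds form, C3-C2 and N7-C6. No bond breaks outright: C3-N4, a triple bond on the left, is a double bond on the right, and C2-C6 drops to a single bond.

What are the two molecules on the left? The first is an open chain of three atoms, C3, N4 and N7. C3 bears one hydrogen, N4 carries a formal positive charge, and N7 carries a formal negative charge and one hydrogen. The second is an alkene: C2 is a methylene end, and C6 bears a methyl group and a methoxy group.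

What stands on the right? One molecule with no formal charges, a five-membered ring of C6, N7, N4, C3 and C2. C6 is a stereocentre, drawn as one configuration, with the methyl and methoxy groups on it.

Both levels are run on one set of geometries, from B3LYP-D3(BJ)/def2-SVP; reaction energies are differences between the separate, relaxed molecules of the two sides; electronic energies in the gas phase are used throughout. For this step the calculation gives a reaction energy of -56.2 kcal/mol at B3LYP/def2-SVP and of -62.5 kcal/mol at B3LYP-D3(BJ)/def2-SVP, a shift of -6.3 kcal/mol. For this class (323 counted steps), shifts run from -9.2 kcal/mol to -5.6 kcal/mol in eight cases of ten, with a median of -7.1 kcal/mol; among those counted, this step lies inside that span. With a further step of this class in hand, take 7.1 kcal/mol off its reaction energy at B3LYP/def2-SVP to estimate the one at B3LYP-D3(BJ)/def2-SVP, usually to within 2.1 kcal/mol, as far as that span reaches from the median; what the margin covers is the shift's spread among the counted steps, not the error of either level. Worked on this step, -56.2 kcal/mol less 7.1 kcal/mol makes -63.3 kcal/mol; the calculation at B3LYP-D3(BJ)/def2-SVP has -62.5 kcal/mol, a gap of 0.8 kcal/mol, inside the margin.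

How often such an estimate holds was counted on some computed cases of the class; for further cases it may hold less often.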